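Student: `CS[CH:6]=[C:2]=O.CO[C:3](OC)=[CH2:9]>>CO[C:3]1(OC)[C:2](=O)[C@H:6](SC)[CH2:9]1` Of the two new ring bonds in this drawing, has the bond from the ketene's carbonyl carbon to the acetal carbon bearing the two methoxy groups come furthest at the transition state?

Tutor: One partner is a ketene with a methylthio group, `CS[CH:6]=[C:2]=O`, and the other is an alkene with two methoxy groups on one carbon, `CO[C:3](OC)=[CH2:9]`. They join to the cyclobutanone `CO[C:3]1(OC)[C:2](=O)[C@H:6](SC)[CH2:9]1`. Two bonds form, C6-C9 and C2-C3, and each of the two carbon-carbon double bonds is drawn single in the ring.

As for the starting place of the two molecules, where the path begins, the two partners lie side by side in one complex.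

The Wiberg bond orders (IAO basis, at B3LYP-D3(BJ)/def2-SVP) of the bonds that change, each at the reactant end of the path, at the transition state and at the product end: C6-C9 0.00, 0.24, 0.97; C2-C3 0.00, 0.61, 0.87; C6-C2 1.68, 1.31, 0.94; C3-C9 1.71, 1.15, 0.94.

C2-C3 is the bond you asked about, and C6-C9 joins the sulfur-bearing carbon of the ketene to the methylene end of the alkene; among the bonds that form or break the one furthest along at the transition state is C2-C3, which forms, at 70% of its change in bond order; the one least far along is C6-C9, which forms, at 24%.

The transition state has a single imaginary frequency of 276i cm-1; of the stretching of the two forming bonds in that mode C2-C3 makes up the largest share, 95%.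

In e, and once more in the order reactant end of the path, transition state, product end, the labelled atoms bear these IAO charges, at B3LYP-D3(BJ)/def2-SVP: C6 -0.48, -0.35, -0.26; C2 0.44, 0.26, 0.33; C3 0.39, 0.38, 0.35; C9 -0.48, -0.29, -0.27.

C2 is the central carbon of the ketene, double-bonded to oxygen on one side and to C6 on the other; the largest shift toward negative charge among the labelled atoms on the way to the transition state is C2's: 0.18 e.

C9 is the methylene carbon of the alkene, with the carbon that holds both methoxy groups as its neighbour; the largest shift toward positive charge among the labelled atoms on the way to the transition state is C9's: 0.19 e.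

Reactant end of the path, transition state, product end: in that order, the sum of the Wiberg orders of the changing bonds that end at one atom: C2 (C2-C3 and C6-C2): 1.68, 1.92, 1.81, the transition state's the highest of the three; C9 (C6-C9 and C3-C9): 1.71, 1.39, 1.91, the transition state's the lowest of the three.

For the closing of the four-membered ring from the ketene and the alkene, the calculation gives a barrier in electronic energy above the separated molecules at ωB97M-V/def2-TZVP//B3LYP-D3(BJ)/def2-SVP in the gas phase that comes to 28.8 kcal/mol.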